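`c1ccc([C:3]#[N+:4][S-:6])cc1.C1CC1[CH:5]=[CH2:1]`

Two bonds to make, C3-C1 and S6-C5, in `c1ccc([C:3]#[N+:4][S-:6])cc1.C1CC1[CH:5]=[CH2:1]>>c1ccc([C:3]2=[N:4][S:6][C@@H:5](C3CC3)[CH2:1]2)cc1` for the cyclopropyl member and in `c1ccc([C:3]#[N+:4][S-:6])cc1.Fc1cccc([CH:5]=[CH2:1])c1>>Fc1cccc([C@@H:5]2[S:6][N:4]=[C:3](c3ccccc3)[CH2:1]2)c1` for the 3-fluorophenyl member. As drawn, nothing breaks. C1-C5 drops to a single bond, and C3-N4 goes from triple to double.

Note to self on the parts. The partner common to both reactions is `[S-:6][N+:4]#[C:3]c1ccccc1`: C3 carries the phenyl ring and is triple-bonded to N4, N4 has the formal plus charge, and S6 has the formal minus charge. The other partner is `[CH2:1]=[CH:5]C1CC1` in one reaction and `[CH2:1]=[CH:5]c1cccc(F)c1` in the other. In both, C1 is a bare methylene end and C5 holds the group that varies. That group is the one change: cyclopropyl in one member, 3-fluorophenyl in the other. It stands directly on C5, an atom that gains a bond, S6-C5. C1, the neighbour of C5, gains the other new bond, C3-C1.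

Open questions, then. How high is the barrier with each group? Does the swap on C5 show up at S6-C5, the bond made on the carbon that carries the group? Does it reach C3-C1, one atom further away? Where on the path does each saddle point lie, and where does each step end?

Convention for these notes: the level is ωB97M-V/def2-TZVP//B3LYP-D3(BJ)/def2-SVP in the gas phase, the energies are given in electronic energy and a barrier is counted from the separated molecules, unless something else is named. For the barrier itself, from the cyclopropyl member to the 3-fluorophenyl member the barrier in electronic energy above the separated molecules at ωB97M-V/def2-TZVP//B3LYP-D3(BJ)/def2-SVP in the gas phase goes down by 1.7 kcal/mol, from 9.6 kcal/mol to 7.9 kcal/mol.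

Now the two saddle points, one beside the other. Yardstick for bond progress: bond orders are Wiberg bond orders in the IAO basis, at B3LYP-D3(BJ)/def2-SVP. On the place along the path, the transition state is early in both members. Looking at S6-C5 and then C3-C1, the two members are about the same in the C3-C1 distance, the S6-C5 distance, the mean share of their change in bond order that the two forming bonds have made and the synchronicity, all at the transition state.

Next, the end of the step. Both products carry the same ring, with C3 double-bonded to N4 and the varied group on C5. For the energy of getting there, the reaction energy in electronic energy between the separate, relaxed molecules of the two sides at ωB97M-V/def2-TZVP//B3LYP-D3(BJ)/def2-SVP in the gas phase for the 3-fluorophenyl member, -50.6 kcal/mol, is higher than that for the cyclopropyl member, -52.0 kcal/mol.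

Finally, a second pair of barriers to keep beside the first: the barrier in electronic energy above the separated molecules at B3LYP-D3(BJ)/def2-SVP in the gas phase for the 3-fluorophenyl member, 2.8 kcal/mol, is lower than that for the cyclopropyl member, 4.6 kcal/mol.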